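Before anything changes there are two molecules. The whole step, with labels on the reacting atoms, is `[CH-:1]=[NH2+:3].C/C=C(/C)[CH2:5]C>>C/C=C(/C)[CH:5](C)[CH2:1][NH2:3]`. The small partner holds a carbon, C1, drawn with a negative formal charge and one hydrogen, joined by a double bond to N3, a nitrogen drawn with a positive formal charge and two hydrogens. The other partner is an alkene with a methyl group on each carbon of its double bond. Next to that double bond stands C5, the methylene carbon of an ethyl group, and H5 is one of its hydrogens.

Which bonds must change? On the product side C1 sits between C5 and H5. C5-H5 breaks. C1-H5 forms, and C1-C5 forms. C1-N3 drops to a single bond, and N3 ends as an amino group on a methylene carbon. The double bond of the alkene is drawn the same on both sides. At the transition state C1, C5 and H5 make a ring of three atoms, and N3 stands outside that ring.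

What do the ends of the path stand for? In the calculation, at the reactant end of the path the two partners lie side by side in one complex.

How far has each bond gone at each place?

In the order reactant end of the path, transition state, product end, the bonds that change have these Wiberg orders (IAO basis, at B3LYP-D3(BJ)/def2-SVP): C1-H5 0.00, 0.62, 0.95; C1-C5 0.00, 0.35, 0.96; C5-H5 0.95, 0.32, 0.00; C1-N3 1.74, 1.45, 1.04.

Which of the three bonds of the ring has travelled the greatest share of its way? The calculation finds that of the bonds that form or break, C5-H5, which breaks, has come furthest at the transition state, 66% of its change in bond order, and C1-C5, which forms, least, 36%. C5-H5 is the bond from the methylene carbon beside the alkene to its hydrogen, and C1-C5 is the new link of that carbon to the carbon of the small partner.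

How evenly do the three go? By the computed bond orders, the synchronicity at the transition state is 0.83: it is counted only over the bonds that form or break (C1-H5, C1-C5 and C5-H5), not over those that only change their order, and 1 would mean that all of them have gone through the same share of their change in bond order.

What sits on the four named atoms meanwhile?

Atom by atom, the IAO charge, at B3LYP-D3(BJ)/def2-SVP, in e at the reactant end of the path, then at the transition state, then at the product end: N3 -0.31, -0.36, -0.54; C1 -0.30, -0.26, -0.12; H5 0.12, 0.16, 0.12; C5 -0.24, -0.22, -0.12.

Does any atom stand out on the way up? Among N3, C1, H5 and C5, no labelled atom's charge moves by as much as 0.10 e on the way to the transition state.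

Where on the path do the charges change, then? Along the computed path, most of the shift in charge on the named atoms comes after the transition state.

How high is the climb? The two molecules meet a barrier in electronic energy above the separated molecules at ωB97M-V/def2-TZVP//B3LYP-D3(BJ)/def2-SVP in the gas phase that comes to 21.9 kcal/mol.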